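`C1COC([c:4]2[n:2][n:8][cH:11][n:10][n:6]2)O1.[CH:7]#[CH:5]>>C1COC([C@:4]23[N:2]=[N:8][C@H:11]([N:10]=[N:6]2)[CH:7]=[CH:5]3)O1`

`C1COC([c:4]2[n:2][n:8][cH:11][n:10][n:6]2)O1.C[C:7]#[CH:5]>>C[C:7]1=[CH:5][C@:4]2(C3OCCO3)[N:2]=[N:8][C@H:11]1[N:10]=[N:6]2`

Read from left to right, both reactions drawn here are of one class: each is a Diels-Alder reaction of an azine with an alkyne.

Both the hydrogen member and the methyl member start from one azine, a six-membered tetrazine ring running C4, N2, N8, C11, N10, N6. C4 bears a dioxolane ring, attached through the carbon that carries both of its oxygens, and C11 bears a hydrogen. In each reaction two bonds form, C11-C7 and C4-C5, so the two alkyne carbons span the azine across C4 and C11. As drawn, no bond breaks. C11-N10, N6-C4, C11-N8 and N2-C4 each drop to a single bond; N10-N6 and N8-N2 each rise to a double bond; C7-C5, a triple bond in the alkyne, is a double bond in the product. The alkyne carries the one change. In the hydrogen member it is ethyne, with a hydrogen on C7 and on C5; in the methyl member it is propyne, with a methyl group on C7 and a hydrogen on C5. The changed group therefore stands directly on C7, an atom that gains a bond. Each product is a bicyclic adduct with C4 and C11 as bridgeheads, joined by three two-atom bridges: N2-N8, N10-N6 and C7-C5.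

Both members' barriers are counted from the separated molecules; no structure is optimised anew for either level: the geometries are those of B3LYP-D3(BJ)/def2-SVP; two barriers that lie 1.0 kcal/mol or less apart count as too close to call; all barriers here are electronic energies in the gas phase.

At B3LYP/def2-SVP, the hydrogen member has a barrier of 18.0 kcal/mol and the methyl member one of 19.4 kcal/mol: the two lie 1.4 kcal/mol apart, and the hydrogen member has the lower barrier.

At B3LYP-D3(BJ)/def2-SVP the barrier is 10.7 kcal/mol for the hydrogen member and 10.9 kcal/mol for the methyl member: the two lie 0.2 kcal/mol apart, too close to call.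

Between B3LYP/def2-SVP and B3LYP-D3(BJ)/def2-SVP the two barriers move by -7.3 kcal/mol (the hydrogen member) and -8.5 kcal/mol (the methyl member); with its sign, as the methyl member's barrier less the hydrogen member's, the gap reads +1.4 kcal/mol and then +0.2 kcal/mol: a move of 1.2 kcal/mol.

Taking the counted pairs of the class together, 50 pairs of 50 reactions, a barrier's move has a median size of 8.0 kcal/mol, a gap's move one of 0.9 kcal/mol, and eight of ten gaps move by no more than 1.2 kcal/mol; 28 of the pairs have a gap that is called at B3LYP/def2-SVP: at B3LYP-D3(BJ)/def2-SVP the order is kept in 15 of these, turned round in none and too close to call in 13; this pair is among those counted.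

Should a further pair of this class come up, the gap at B3LYP/def2-SVP stands for the gap at B3LYP-D3(BJ)/def2-SVP, give or take 1.2 kcal/mol in eight cases of ten; a barrier by itself moves by 8.0 kcal/mol in the median, at least twice as far as a gap (0.9 kcal/mol); these numbers are on the change of level alone, not on how true either level is.

Here the gap moves by 1.2 kcal/mol, which is within the allowance of 1.2 kcal/mol; and the order that is called at B3LYP/def2-SVP cannot be called at B3LYP-D3(BJ)/def2-SVP.

How often such an estimate holds was counted on some computed cases of the class; for further cases it may hold less often.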